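Here is my step, `C[C@H:8]1[CH:2]=[C:5](Oc2ccccc2)[O:3]1>>C/[CH:8]=[CH:2]/[C:5](Oc1ccccc1)=[O:3]`: how far along its path does the saddle point lie, and does that go with other steps of its kind?

Take the bonds that have to be made and broken, one at a time. O3-C8 breaks. O3-C5 rises to a double bond. C2-C8 rises to a double bond. C5-C2 drops to a single bond. No two atoms that start apart end up bonded: each of these four pairs is already joined in the reactant, and each is a bond of its ring.

The left side is `C[C@H:8]1[CH:2]=[C:5](Oc2ccccc2)[O:3]1` and the right side is `C/[CH:8]=[CH:2]/[C:5](Oc1ccccc1)=[O:3]`. As drawn, from left to right, this step is a four-electron ring opening of a 2H-oxete.

Now read the left side atom by atom. The ring has four members, C8, C2, C5 and O3, and O3 is joined to both C5 and C8. C8 is the saturated ring carbon: it carries a methyl group and a hydrogen, and it is the stereocentre of the molecule. C2 carries a hydrogen and nothing else outside the ring. C5 carries a phenoxy group, and it therefore holds two oxygens, O3 in the ring and the phenoxy oxygen outside it. The substituents on the ring are the methyl group on C8 and the phenoxy group on C5, at the two carbons that flank O3.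

On the right side the same atoms form an open chain. C8 still carries the methyl group and a hydrogen, and it now stands doubly bonded to C2. C5 has become the carbon of a phenyl ester, doubly bonded to O3 and singly bonded to C2 and to the phenoxy oxygen. The double bond between C8 and C2 is drawn with the methyl group and C5 on opposite sides, and the stereocentre at C8 is gone. The phenoxy group stays attached at C5 on both sides of the arrow. One molecule goes to one molecule, with the same atoms and with no formal charge on either side. The whole change lies in the four ring bonds, and O3-C8 is the one among them that breaks.

At B3LYP-D3(BJ)/def2-SVP in the gas phase: electronic energies, counted from the minimum at the reactant end of the path; a bond's progress is the share made of its change in Wiberg bond order between the path's two ends. 17.3 kcal/mol is the barrier, -42.0 kcal/mol the reaction energy. The saddle point has O3-C8 at 1.95 Å (bond order 0.49). The breaking bond has come 47% of its way at the saddle point; the 209 steps of its class computed alike show a median of 48%, eight of ten between 45% and 57%: this step lies inside that span. These steps split at their median reaction energy, -27.6 kcal/mol: the more downhill half has its saddle points at a median of 48%, the other half at 50%: 2 points apart, the more downhill half the less far along, but step by step the tie is weak (a correlation of +0.23 between reaction energy and progress; under +0.50): in this class the two halves do not part clearly; this step is of the more downhill half. Its class beside two others computed alike, in the order of their median reaction energies; each gives that median and the median of how far the bonds have come at the saddle points: a 1,3-dipolar cycloaddition of a nitrile oxide to an alkene, 1,461 steps: -34.6 kcal/mol, 26%; this step's class, 209 steps: -27.6 kcal/mol, 48%; a [2+2] cycloreversion of a beta-lactam to an alkene and an isocyanate, 34 steps: +13.8 kcal/mol, 66%. On a next step of this step's class allow for 9 points to either side of the class's median: eight of ten or more of its steps lie within that. At the more reliable ωB97M-V/def2-TZVP the median reaction energy for the 1,3-dipolar cycloaddition of a nitrile oxide to an alkene would be about -45 kcal/mol in place of -34.6 kcal/mol.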